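`C[C:5](=[CH2:2])/[C:9](C)=[CH:7]\[CH3:3]`

What sits on and beside the reacting atoms? C2 is a methylene end joined by a double bond to C5, and C5 carries a methyl group. C5 is bonded to C9, which carries another methyl group and a double bond to C7. C7 holds one hydrogen and is bonded to C3, a methyl carbon that bears H3. The reaction as drawn is `C[C:5](=[CH2:2])/[C:9](C)=[CH:7]\[CH3:3]>>C/[C:5]([CH3:2])=[C:9](\C)[CH:7]=[CH2:3]`.

As drawn, from left to right, this step is a [1,5]-sigmatropic hydrogen shift.

Which bonds must change? The H3-C3 bond breaks and the H3-C2 bond forms. In the same step C3-C7 rises to a double bond and C9-C5 rises to a double bond, while C7-C9 drops to a single bond and C5-C2 drops to a single bond.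

How hard should that shift be, judged from the structures alone? The forecaster pictured H3 shared between C3 and C2 in a cyclic transition structure. It reasoned that these carbons would sit far apart and that both ends would carry only partial bonding. The forecaster thought the methyl groups on C5 and C9 would give only minor stabilization to the delocalized array. It assumed that the fold needed to bring C2 and C3 close would add to a barrier counted from the extended minimum.

And which side should lie lower? The forecaster reasoned that the gain in substitution on one double bond would be roughly offset by the loss on the other. It expected the more substituted double bond to tip a near balance slightly toward the product.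

How high is the saddle point, then? The level is ωB97M-V/def2-TZVP//B3LYP-D3(BJ)/def2-SVP in the gas phase, the energies are given in electronic energy and a barrier is counted from the minimum at the reactant end of the path, unless something else is named. The calculation finds a barrier of 38.9 kcal/mol at ωB97M-V/def2-TZVP//B3LYP-D3(BJ)/def2-SVP in the gas phase, in electronic energy, above the minimum at the reactant end of the path. The blind forecast of 37.0 kcal/mol for the barrier in electronic energy above the minimum at the reactant end of the path at ωB97M-V/def2-TZVP//B3LYP-D3(BJ)/def2-SVP in the gas phase turned out 1.9 kcal/mol too low, which counts as a hit.

What do other levels give on the same geometries? On the geometries optimised at B3LYP-D3(BJ)/def2-SVP, the saddle point's and those of the minima on both sides, the barrier in electronic energy above the minimum at the reactant end of the path in the gas phase comes to 34.0 kcal/mol at B3LYP-D3(BJ)/def2-SVP, 38.1 kcal/mol at M06-2X/6-31G(d), 36.7 kcal/mol at ωB97X-D/def2-SVP and 38.9 kcal/mol at ωB97M-V/def2-TZVP. For the first of two comparisons with the geometry's own level, in electronic energy in the gas phase, the change from B3LYP-D3(BJ)/def2-SVP to M06-2X/6-31G(d)//B3LYP-D3(BJ)/def2-SVP raises the barrier, counted from the minimum at the reactant end of the path, by 4.1 kcal/mol. For the second, in electronic energy in the gas phase, the change from B3LYP-D3(BJ)/def2-SVP to ωB97X-D/def2-SVP//B3LYP-D3(BJ)/def2-SVP raises the barrier, counted from the minimum at the reactant end of the path, by 2.7 kcal/mol.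

What does a continuum medium do to the barrier? At B3LYP-D3(BJ)/def2-SVP, in electronic energy, a conductor-like polarizable continuum model of acetonitrile in place of the gas phase moves the barrier, counted from the minimum at the reactant end of the path, by 0.2 kcal/mol: the two values count as about the same. With a second model of that medium, at B3LYP-D3(BJ)/def2-SVP, in electronic energy, the SMD (solvation model based on density) continuum model of acetonitrile in place of the gas phase moves the barrier, counted from the minimum at the reactant end of the path, by 0.4 kcal/mol: the two values count as about the same. Next, for another medium, at B3LYP-D3(BJ)/def2-SVP, in electronic energy, a conductor-like polarizable continuum model of toluene in place of the gas phase moves the barrier, counted from the minimum at the reactant end of the path, by 0.1 kcal/mol: the two values count as about the same. With its second model, at B3LYP-D3(BJ)/def2-SVP, in electronic energy, the SMD (solvation model based on density) continuum model of toluene in place of the gas phase moves the barrier, counted from the minimum at the reactant end of the path, by 0.3 kcal/mol: the two values count as about the same.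

Where does the step lead? The path closes with a reaction energy of 1.9 kcal/mol at B3LYP-D3(BJ)/def2-SVP in the gas phase, in electronic energy, between the minima at the two ends of the path. The step carries a reaction energy of 2.3 kcal/mol at ωB97M-V/def2-TZVP//B3LYP-D3(BJ)/def2-SVP in the gas phase, in electronic energy, between the minima at the two ends of the path. The blind forecast of -2.0 kcal/mol for the reaction energy in electronic energy between the minima at the two ends of the path at ωB97M-V/def2-TZVP//B3LYP-D3(BJ)/def2-SVP in the gas phase turned out 4.3 kcal/mol too low.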